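`C/[CH:4]=[CH:2]/C(=[OH+])/[CH:5]=[CH:9]/F`

Methyl on C4, fluorine on C9, and between C2 and C5 a carbon bearing a protonated carbonyl oxygen: these are the groups at and next to the reacting atoms in `C/[CH:4]=[CH:2]/C(=[OH+])/[CH:5]=[CH:9]/F>>C[C@H:4]1[CH+:2]C(O)=[CH:5][C@@H:9]1F`. As drawn, from left to right, this step is a Nazarov cyclisation.

Reactant first. It is a single cation, a chain of five carbons running C4, C2, the carbonyl carbon, C5, C9, with the methyl group hanging off C4. The formal positive charge is drawn on the oxygen, which carries one hydrogen. Two carbon-carbon double bonds flank the carbonyl carbon, C4-C2 on one side and C5-C9 on the other, and each is drawn trans along the chain. Each of the four labelled carbons carries one hydrogen; the carbonyl carbon carries none and has no label. Note the layout: C4 and C9 are the two ends of the chain, one with methyl, the other with fluorine, while C2 and C5 are the inner carbons, each bonded to the carbonyl carbon.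

Now the bonds. The two chain ends join: C4-C9 forms, and it is the one new bond between carbons. C4-C2 drops to a single bond. C5-C9 drops to a single bond.

Product: a five-membered ring, all carbon, closed by that new bond. C4 now bears methyl and a hydrogen, C9 bears fluorine and a hydrogen, and both are drawn as stereocentres. The positive charge is drawn on C2. The old carbonyl carbon bears a hydroxyl group and a double bond to C5.

Geometries from B3LYP-D3(BJ)/def2-SVP; on them electronic energies in the gas phase, barriers from the reactant at its lowest located minimum. From B3LYP/def2-SVP to B3LYP-D3(BJ)/def2-SVP this step's barrier goes from 28.2 kcal/mol to 27.0 kcal/mol: by -1.2 kcal/mol. For that change the class's median is -1.4 kcal/mol over 133 steps computed alike; eight of ten lie between -2.2 kcal/mol and -0.6 kcal/mol; this step lies inside that span. What to allow for on a next step of this class computed alike: 0.8 kcal/mol around the barrier at B3LYP/def2-SVP with the class's median added, as in eight of ten or more of these steps. For this step the sum is 26.8 kcal/mol and the barrier at B3LYP-D3(BJ)/def2-SVP 27.0 kcal/mol: 0.2 kcal/mol apart, within the allowance; with nothing added the two barriers lie 1.2 kcal/mol apart; this step is itself among the 133 steps counted.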